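`C/[CH:3]=[CH:1]/[O:5][B:6](C)C.C[CH:8]=[O:7]`

Methyl groups sit on C3, on C8 and, as a pair, on B6 in the reaction `C/[CH:3]=[CH:1]/[O:5][B:6](C)C.C[CH:8]=[O:7]>>C[C@@H:3]([CH:1]=[O:5])[C@@H:8](C)[O:7][B:6](C)C`. As drawn, from left to right, this step is an aldol addition of a boron enolate to an aldehyde over a ring of six in which boron passes from the enolate's oxygen to the aldehyde's. The enolate `C/[CH:3]=[CH:1]/[O:5][B:6](C)C` has C3 and C1 as the two ends of its carbon-carbon double bond: C3 bears a methyl group and a hydrogen, while C1 bears a hydrogen and O5, and O5 is bonded to B6. Across that double bond, the methyl group and O5 are drawn trans. The aldehyde `C[CH:8]=[O:7]` has C8 doubly bonded to O7, with a methyl group and a hydrogen on C8. The product `C[B:6](C)[O:7][C@H:8](C)[C@@H:3](C)[CH:1]=[O:5]` is one molecule in which an aldehyde group, C1 doubly bonded to O5, stands on C3, and O7 on C8 carries the boron with its two methyl groups. On the product side, C3-C8 is a new bond, B6-O7 is a new bond, and O5-B6 is lost. C1-O5 rises to a double bond, C3-C1 drops to a single bond, and O7-C8 drops to a single bond. C3 and C8 each carry four different groups in the product, and both are drawn with a defined configuration. Each reaction energy is taken between the separate, relaxed molecules of the two sides; both levels are run on one set of geometries, from B3LYP-D3(BJ)/def2-SVP; electronic energies in the gas phase are used throughout. This step's reaction energy reads -24.5 kcal/mol at M06-2X/def2-TZVP and -25.4 kcal/mol at ωB97M-V/def2-TZVP: the reaction energy shifts by -0.9 kcal/mol. Over 54 counted steps of this class, the same change of level shifts the reaction energy by -0.7 kcal/mol in the median, by -1.0 kcal/mol to -0.2 kcal/mol in eight of ten; this step is among those counted and lies inside that span. For a further step of this class, its reaction energy at M06-2X/def2-TZVP less 0.7 kcal/mol stands for the one at ωB97M-V/def2-TZVP, allowing 0.5 kcal/mol, that span's farthest reach from its median; it is the shift's spread that the margin measures: how near either level comes to the true value is another matter. Worked on this step, -24.5 kcal/mol less 0.7 kcal/mol makes -25.2 kcal/mol, where ωB97M-V/def2-TZVP gives -25.4 kcal/mol; the two values lie 0.2 kcal/mol apart, inside the margin.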